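A: First look at the structures: `[O:1]=[C:4](N(C(=S)c1c(cc(cc1)C)O)Cc1ccccc1)[O:3][C:6]([CH3:7])(C)C>>N(Cc1ccccc1)([C:4](=[O:3])[OH:1])C(=S)c1c(cc(C)cc1)O.C[C:6](=[CH2:7])C`. The forecaster pictured one thermal, concerted act in a cyclic transition state. In kind, the step is a loss of isobutene from a tert-butyl carbamate.

B: Read the drawing for me. Which bonds change?

A: C4 is bonded to O1, O3 and the nitrogen, which also carries the benzyl and thiocarbonyl groups. O3 is joined to C6, the central carbon of the tert-butyl group, and C7 is one of its methyl carbons. On the product side O1-H7 forms, O3-C6 breaks and C7-H7 breaks. C4-O1 becomes a single bond, C4-O3 becomes a double bond and C6-C7 becomes double.

B: What did the forecaster make of the two bonds that break?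

A: The forecaster reasoned that the tertiary carbon C6 should carry developing positive charge very well. It pictured a tight ion pair at the transition state, with a tert-butyl cation-like fragment on a carboxylate-like unit. The forecaster expected O3-C6 to be strongly stretched and C7-H7 to be moderately stretched.

B: And the thiocarbonyl group on nitrogen?

A: The forecaster argued that it should compete for the nitrogen lone pair. Less donation into the carbonyl should slightly weaken O1 as a base, but the departing carboxylate-like unit should be a better leaving group. The forecaster judged that heterolysis should count for more, so the barrier should come down slightly.

B: Anything working against that?

A: The forecaster assumed that the gas phase should give the separated charges no support. It reasoned that frozen rotors and the loosened bond should roughly cancel, so the free energy correction should be small.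

B: On to the calculation. What produced the numbers?

A: The source of structures and energies is OrbMol v2 (a neural network potential). The potential approximates ωB97M-V in def2-TZVPD. Each electronic energy holds a correction from a small network taught on like steps at the potential's target DFT level. Of the conventions, values are gas-phase free energy (low modes treated after Grimme, 1 atm and 298 K), measured from the minimum on the reactant side.

B: What energy does the whole step carry?

A: The step has an 11.6 kcal/mol reaction energy between the path's two minima, where the products remain together as one complex.

B: How large is the barrier?

A: The climb comes out as a 34.6 kcal/mol barrier. The blind guess of 33.0 kcal/mol for the barrier proved 1.6 kcal/mol too low. The path began from a single starting conformer.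

B: Turn to the bonds at the saddle point, the new bond first.

A: GFN2-xTB supplied the Wiberg bond orders. For the new bond the computation yields O1-H7 at 1.41 Å at the saddle point and O1-H7 with a bond order of 0.28, against O1-H7 at 0.98 Å at the product end.

B: And the bonds around the carbons?

A: Around C4 the structure shows C4-O1 with a bond order of 1.38 in the transition structure and C4-O3 with a bond order of 1.54. At the alkene carbons stands C6-C7 with a bond order of 1.39.

B: What of the carbon-oxygen bond that breaks?

A: The calculation reports O3-C6 with a bond order of 0.13. Its geometry has O3-C6 of length 1.47 Å at the reactant end of the path and O3-C6 at 2.29 Å in the transition structure. The guess of 2.40 Å for O3-C6 turned out 0.11 Å too long.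

B: That leaves C7-H7.

A: Here stands C7-H7 with a bond order of 0.53. Its geometry has a C7-H7 distance of 1.09 Å in the path's first minimum and C7-H7 at 1.26 Å at the saddle. The guess of 1.30 Å for C7-H7 came out 0.04 Å too long. The thermal terms come from the uncorrected potential.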